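When people quote "the barrier" of a reaction, which number do they mean?

Start from what is drawn: `Br[C:8]#[N+:5][O-:3].CN(C)C(=O)[C:7]#[N:4]>>CN(C)C(=O)[c:7]1[o:3][n:5][c:8](Br)[n:4]1`. A bromine sits on C8, and C8 is bonded to N5, which carries O3 with its negative charge. In the other molecule, the carbonyl carbon of a dimethylamide group sits on C7, the carbon of the cyano group that ends in N4. Two bonds form, C8-N4 and O3-C7. The product holds a ring of five atoms: C7, O3, N5, C8 and N4.

As drawn, from left to right, this step is a 1,3-dipolar cycloaddition of a nitrile oxide to a nitrile.

Your question now becomes concrete. How high is the saddle point of this step, and how far does the quoted figure move from one kind of energy to the next? Every figure below belongs to the same saddle point, and what changes is the kind of energy.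

We need a convention before any figure: barriers are counted from the separated molecules; unless something else is named they are given in electronic energy, in the gas phase, at ωB97M-V/def2-TZVP//B3LYP-D3(BJ)/def2-SVP.

Bare electronic energy is the starting place, and here the calculation finds a 10.7 kcal/mol barrier in electronic energy above the separated molecules at ωB97M-V/def2-TZVP//B3LYP-D3(BJ)/def2-SVP in the gas phase. Next comes an 11.1 kcal/mol barrier in electronic energy with zero-point energy above the separated molecules at ωB97M-V/def2-TZVP//B3LYP-D3(BJ)/def2-SVP in the gas phase. After that stands a 10.4 kcal/mol barrier in enthalpy above the separated molecules at ωB97M-V/def2-TZVP//B3LYP-D3(BJ)/def2-SVP in the gas phase.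

Now take the step to free energy. Going from electronic energy to free energy (harmonic, 1 atm) at B3LYP-D3(BJ)/def2-SVP in the gas phase raises the barrier, counted from the separated molecules, by 12.2 kcal/mol. The barrier itself is then a 22.9 kcal/mol barrier in free energy (harmonic, 1 atm) above the separated molecules at ωB97M-V/def2-TZVP//B3LYP-D3(BJ)/def2-SVP in the gas phase. A second treatment of the low modes yields a 23.2 kcal/mol barrier in free energy (low modes after Grimme, 1 atm) above the separated molecules at ωB97M-V/def2-TZVP//B3LYP-D3(BJ)/def2-SVP in the gas phase.

One choice remains, the standard state. The standard state is the reference concentration or pressure at which every species is taken to be present when a free energy is quoted, and for dissolved molecules it is a fixed concentration. For this reference, the computed figures are a 21.0 kcal/mol barrier in free energy (harmonic, 1 M) above the separated molecules at ωB97M-V/def2-TZVP//B3LYP-D3(BJ)/def2-SVP in the gas phase and a 21.3 kcal/mol barrier in free energy (low modes after Grimme, 1 M) above the separated molecules at ωB97M-V/def2-TZVP//B3LYP-D3(BJ)/def2-SVP in the gas phase.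

Where does the step lead? The step has a reaction energy of -49.5 kcal/mol in electronic energy between the minima at the two ends of the path at B3LYP-D3(BJ)/def2-SVP in the gas phase. It also has a reaction energy of -56.6 kcal/mol in electronic energy between the minima at the two ends of the path at ωB97M-V/def2-TZVP//B3LYP-D3(BJ)/def2-SVP in the gas phase.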